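What sits on the reacting atoms? The azide `C[N:2]=[N+:4]=[N-:3]` has a methyl group on N2. The alkyne `C[C:5]#[C:8]c1ncco1` has a methyl group on C5 and an oxazole ring on C8. The second azide, `C=C[N:2]=[N+:4]=[N-:3]`, has a vinyl group on N2, and the alkyne stays as it was. The two reactions as drawn are `C[N:2]=[N+:4]=[N-:3].C[C:5]#[C:8]c1ncco1>>C[n:2]1[n:4][n:3][c:8](-c2ncco2)[c:5]1C` and `C=C[N:2]=[N+:4]=[N-:3].C[C:5]#[C:8]c1ncco1>>C=C[n:2]1[n:4][n:3][c:8](-c2ncco2)[c:5]1C`. Two bonds form, N2-C5 and N3-C8. The changed group therefore stands on an atom that receives a new bond.

What would the drawing alone lead one to think? The forecaster expected a methyl group on N2 to offer no conjugation. The forecaster reasoned that a vinyl group would be conjugated with the azide. It reasoned that this conjugation would narrow the azide's frontier gap and help overlap with the alkyne. The forecaster thought that the stabilisation would carry through to the product. The forecaster judged that distortion would use up part of the gain. The forecaster concluded that the vinyl member would have the lower barrier, and it guessed a size for the gap.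

The level here is ωB97M-V/def2-TZVP//B3LYP-D3(BJ)/def2-SVP in the gas phase and the kind of energy electronic energy, save where another is named; a barrier is measured from the complex of the two partners. The blind forecast that the vinyl member would have the lower barrier does not hold: the barrier in electronic energy above the complex of the two partners at ωB97M-V/def2-TZVP//B3LYP-D3(BJ)/def2-SVP in the gas phase for the vinyl member, 26.4 kcal/mol, is higher than that for the methyl member, 24.7 kcal/mol. As for the size of the gap, the blind forecast of 1.5 kcal/mol for the gap by which the vinyl member would lie below the other, both barriers taken in electronic energy above the complex of the two partners at ωB97M-V/def2-TZVP//B3LYP-D3(BJ)/def2-SVP in the gas phase, came out 3.2 kcal/mol too large.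

What separates the two members at the barrier? The barrier in electronic energy above the complex of the two partners at ωB97M-V/def2-TZVP//B3LYP-D3(BJ)/def2-SVP in the gas phase of the vinyl member lies 1.7 kcal/mol above that of the methyl member.

What do the two transition states look like, then? Bond orders are Wiberg bond orders in the IAO basis and charges are IAO charges, at B3LYP-D3(BJ)/def2-SVP. The bond to ask about is N2-C5, which closes at the changed group, and beside it N3-C8. At the transition state of the methyl member, N2-C5 and N3-C8 are about equally far along, and N3-C8 and N2-C5 are about equally far along at the transition state of the vinyl member. And where on the path do the two saddle points stand? The transition state is early in both members.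

Do the carbon atoms or the overall progress of the bonds tell the members apart? The two members are about the same in the mean share of their change in bond order that the two forming bonds have made, the charge on C5, the charge on C8 and the synchronicity, all at the transition state.

That leaves the nitrogen atoms at the two ends of the azide chain. At the atom that carries the changed group, the charge on N2 at the transition state of the methyl member, -0.21 e, is more negative than that at the transition state of the vinyl member, -0.18 e. At the other end of the chain, the charge on N3 at the transition state of the vinyl member, -0.11 e, is more positive than that at the transition state of the methyl member, -0.14 e.

Where does the step end? The reaction energy in electronic energy between the minima at the two ends of the path at ωB97M-V/def2-TZVP//B3LYP-D3(BJ)/def2-SVP in the gas phase for the methyl member, -73.8 kcal/mol, is lower than that for the vinyl member, -69.0 kcal/mol. By this measure and at this level, the forecaster's guess that the vinyl member's stabilisation would carry through to the product does not hold.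

One check remains: how much of the barrier picture hangs on the method used for the geometries? The methyl member has a 21.7 kcal/mol barrier in electronic energy above the complex of the two partners at B3LYP-D3(BJ)/def2-SVP in the gas phase for the methyl member. The vinyl member has a 23.1 kcal/mol barrier in electronic energy above the complex of the two partners at B3LYP-D3(BJ)/def2-SVP in the gas phase for the vinyl member.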